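`COC[C:3]1=[C:2](Cl)[C:9](=[O:6])[C:1](=[O:4])[O:5]1>>COC[C:3]([C:2](Cl)=[C:9]=[O:6])=[O:5].[C-:1]#[O+:4]`

`CC(C)[C:3]1=[C:2](Cl)[C:9](=[O:6])[C:1](=[O:4])[O:5]1>>CC(C)[C:3]([C:2](Cl)=[C:9]=[O:6])=[O:5].[C-:1]#[O+:4]`

Taken from left to right as drawn, the one reaction is a loss of carbon monoxide from a furan-2,3-dione to an alpha-oxoketene and so is the other.

The single change between the two structures is the group on C3: a methoxymethyl group in the methoxymethyl member, an isopropyl group in the isopropyl member. In each member the left-hand side is one molecule, a five-membered ring of O5, C1, C9, C2 and C3, with O4 doubly bonded to C1 and O6 doubly bonded to C9. The right-hand side is two molecules: an open chain in which C3 carries O5 as a ketone and C2 is joined to the ketene carbon C9, and carbon monoxide, made up of C1 and O4. For both members alike, O5-C1 and C1-C9 break, which opens the ring and separates C1 and O4 from the chain. No pair of atoms is bonded on the right-hand side that is unbonded on the left. O5-C3 rises to a double bond, C9-C2 rises to a double bond, and C2-C3 drops to a single bond. C1-O4 is a double bond on the left-hand side and a triple bond on the right. On each side the group sits on C3, itself an atom whose bonds change, and next to O5 and C2; C1 lies further off.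

Neither the level nor the medium changes: each number is a reaction energy at B3LYP-D3(BJ)/def2-SVP in the gas phase; both reaction energies are defined alike: the difference between the separate, relaxed molecules of the two sides, with the left-hand side subtracted; the four numbers rest on the structures optimised at B3LYP-D3(BJ)/def2-SVP, on which the harmonic frequencies are computed at the same level; a difference of 1.0 kcal/mol or less is too close to call; above that, the lower reaction energy is the more negative or less positive one; the conditions behind a free energy are an ideal gas at 1 atm for each molecule, and 298.15 K; where one molecule becomes two, vibration is traded for the free motion of a further molecule, and the entropy so gained puts the reaction energy in free energy below the electronic one.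

The methoxymethyl member has a reaction energy of 19.5 kcal/mol in electronic energy, the isopropyl member one of 25.3 kcal/mol: a difference of 5.8 kcal/mol, and the methoxymethyl member lies lower.

The reaction energies in free energy are 4.6 kcal/mol (the methoxymethyl member) and 10.2 kcal/mol (the isopropyl member), so that the methoxymethyl member lies 5.6 kcal/mol lower.

Subtracting the methoxymethyl member's reaction energy from the isopropyl member's gives the energy of a formal exchange: the isopropyl member's reaction forwards, the methoxymethyl member's backwards.

The step from electronic energy to free energy changes the reaction energy of the methoxymethyl member by -14.9 kcal/mol and that of the isopropyl member by -15.1 kcal/mol; the difference was +5.8 kcal/mol and becomes +5.6 kcal/mol: a change of 0.2 kcal/mol.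

For 341 pairs from 235 reactions of the class, by size, reaction energies shift by 15.7 kcal/mol in the median and differences change by 0.3 kcal/mol; eight in ten differences change by no more than 0.6 kcal/mol; of 196 pairs with a lower member in electronic energy, that member is still the lower in free energy in 188, the other one in none, and the call is too close in 8; that count includes this pair.

For one more pair from the class, take the difference as it stands in electronic energy and use that value in free energy: eight pairs out of ten stay within 0.6 kcal/mol; in 188 of the 196 ranked pairs the lower member stays the same; one reaction energy alone shifts by 15.7 kcal/mol in the median, at least double the 0.3 kcal/mol of a difference; whether the harmonic treatment is right in itself, these counts do not say.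

Carried over unchanged, this pair's difference would be off by 0.2 kcal/mol, within the 0.6 kcal/mol allowed; the ranking is the same both times: the methoxymethyl member lies lower in electronic energy and in free energy.

How often such an estimate holds was counted on some computed cases of the class; for further cases it may hold less often.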